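A: The forecaster reasoned that this would be an expensive step as soon as it saw the two structures. The reactant is the open chain `C/[C:8](N)=[N:4]\[NH:3][CH:1]=O` and the product is `C[C@:8]1(N)[N:4]([CH:1]=O)[NH:3]1`, which holds a ring of three atoms.

B: Read the drawn changes to me before we go on.

A: N3-C8 forms, and that closes the small ring of N3, N4 and C8. C1-N4 forms and N3-C1 breaks, so the formyl carbon moves from one nitrogen to its neighbour. C8-N4 drops to a single bond. The reacting atoms C1, N3, N4 and C8 form a ring of four atoms at the saddle point.

B: What did the forecaster make of that?

A: The forecaster thought that the open chain would be stabilised by delocalisation across the amino group, the double bond and the formyl group. It reasoned that the closed product would give up this delocalisation. It also reasoned that the formyl group should find a poorer home on the ring nitrogen. The forecaster concluded that the step would cost energy overall.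

B: And for the barrier?

A: The forecaster argued that ring closure and acyl migration would have to happen in one event, with C1 bridging the two nitrogens. It expected a costly climb for such a rearrangement. The forecaster inferred that the saddle point should be late and should look like the product.

B: Which geometry would go with this view?

A: The forecaster pictured the new ring bond as advanced but still stretched beyond its final length. It expected the old bond from nitrogen to the formyl carbon to be strongly elongated from its amide-like start.

B: Then let us turn to the optimised structures, geometry ahead of energy. How close have N3 and C8 come?

A: The saddle point has an N3-C8 distance of 1.53 Å at the transition state, and the closed ring ends with an N3-C8 distance of 1.48 Å at the product end of the path. The blind forecast of 1.80 Å for N3-C8 at the transition state is 0.27 Å longer than the calculated value.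

B: Next the bond that has to go.

A: It starts from an N3-C1 distance of 1.37 Å at the reactant end of the path, and the calculation finds an N3-C1 distance of 1.53 Å at the transition state. For this bond, the forecast of 1.90 Å for N3-C1 is 0.37 Å longer than the calculated value.

B: What about the formyl carbon's new partner?

A: C1-N4 at the transition state, 1.75 Å, is longer than N3-C1, 1.53 Å. The end of the path shows a C1-N4 distance of 1.40 Å at the product end of the path.

B: Lengths are one measure. What do the bond orders say?

A: A word on definitions: the charges are IAO charges and the bond orders are of Wiberg's kind, in the IAO basis, at B3LYP-D3(BJ)/def2-SVP. By that measure, the bond order of N3-C8 at the transition state, 0.76, is larger than that of C1-N4, 0.52. The breaking bond keeps a bond order of 0.73 for N3-C1 at the transition state, and the former double bond shows a bond order of 1.04 for C8-N4.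

B: How far along is each bond, in terms of its own journey?

A: N3-C8 has covered 85% of the way to its product bond order. C1-N4 has covered 46% of the way to its product bond order, and N3-C1 has covered 40% of the way to its product bond order.

B: Is there a sequence along the path?

A: Along the path C1-N4 lags behind N3-C8, and along the path N3-C8 changes before N3-C1. Even so, the path has a single stage.

B: Do the charges move much on the way?

A: At the imine carbon the calculation has 0.27 e on C8 at the reactant end of the path and 0.34 e on C8 at the transition state. The formyl carbon carries 0.30 e on C1 at the reactant end of the path and 0.33 e on C1 at the transition state.

B: Where does the saddle point stand on the whole?

A: The three forming and breaking bonds have made 57% of their change in bond order on average. On its position, the blind forecast that the transition state would be late does not hold: this is a central transition state.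

B: Now the energies. What convention applies?

A: Throughout, the level is M06-2X/def2-TZVP//B3LYP-D3(BJ)/def2-SVP in the gas phase and the energies are given in electronic energy, unless something else is named; a barrier is counted from the minimum at the reactant end of the path. The two ends of the path are separated by a 25.4 kcal/mol reaction energy in electronic energy between the minima at the two ends of the path at M06-2X/def2-TZVP//B3LYP-D3(BJ)/def2-SVP in the gas phase.

B: How high is the climb?

A: The computed profile has a barrier of 63.4 kcal/mol in electronic energy above the minimum at the reactant end of the path at M06-2X/def2-TZVP//B3LYP-D3(BJ)/def2-SVP in the gas phase. Against that number, the blind forecast of 58.0 kcal/mol for the barrier in electronic energy above the minimum at the reactant end of the path at M06-2X/def2-TZVP//B3LYP-D3(BJ)/def2-SVP in the gas phase lies 5.4 kcal/mol under the calculated value.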